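`[Pd+:2](<-[P:6](C)(C)C)([c:4]1ncn(-c2ccc(cc2)S(=O)(C)=O)c1-c1c(OCC)ccnc1)<-[OH:1][B-:5]1([c:3]2ccc(cc2)F)OCCO1>>[Pd:2](<-[OH:1][B:5]1OCCO1)(<-[P:6](C)(C)C)([c:4]1ncn(-c2ccc(S(C)(=O)=O)cc2)c1-c1cnccc1OCC)[c:3]1ccc(F)cc1`

Begin at the fluorine, at the far end of the aryl ring, and walk inward with me: that ring's carbon C3 sits on B5, and B5 also holds the two oxygens of a five-membered ring and the hydroxyl oxygen O1. O1 sits on Pd2, and you have reached the metal. Pd2 carries trimethylphosphine through P6. The remaining neighbour, C4, belongs to an imidazole ring whose nitrogen bears a phenyl ring with a methylsulfonyl group and whose next carbon bears an ethoxypyridine. What is this step? The step is an aryl transfer from boron to palladium (a transmetalation). What happens to the bonds? One bond is made, Pd2-C3, and one is lost, C3-B5. OrbMol v2, a neural network potential, gave the structures and energies.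

The forecaster, given only the drawing, saw a cationic, three-coordinate palladium with a site open trans to the phosphine, and reasoned that the electron-rich C3 would already lean toward it. The saddle, the forecaster thought, would be a strained four-membered ring with C3 bridging boron and palladium. Moving the aryl anion onto the cation would relieve the zwitterion's charge separation, the forecaster argued, and favour transfer. Ring strain, the phosphine that C3 must finally face, and the fluorine all counted against this, and the forecaster settled on a moderate barrier. The forecaster judged that the new bond to palladium and the relief of charge and of tetrahedral strain at boron would outweigh the poorly held ester, giving clear exothermicity. At the saddle, the forecaster pictured C3-B5 well stretched and Pd2-C3 still longer than its final length.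

What did the calculation find? Pd2-C3 moves from 2.31 Å through 2.14 Å at the transition state to 2.04 Å. The forecast of 2.22 Å for the forming bond was 0.08 Å too long. And the bond to boron? C3-B5 goes from 1.64 Å in the form it leaves to 2.02 Å at the transition state. For the breaking bond the guess was 1.85 Å, 0.17 Å too short. The angle Pd2-C3-B5 goes from 84° in the form it leaves to 77° at the transition state. At the transition state the four atoms on Pd2 pair off, C3 across from P6 and O1 across from C4. No further arrangement of the groups round palladium was computed. In the form it leaves Pd2-O1 is 2.12 Å, at the transition state 2.15 Å. Pd2-C4 goes from 1.96 Å in the form it leaves to 1.97 Å at the transition state and to 1.96 Å in the form it reaches. B5-O1 reads 1.46 Å at the transition state, against 1.56 Å in the form it leaves and 1.39 Å in the form it reaches. The total of the angles between the oxygens at B5 is 324° in the form it leaves, 342° at the transition state and 360° in the form it reaches. And the energy? Read electronic energy, gas phase, counted from the first minimum, save where noted. You are looking at a 10.7 kcal/mol barrier in electronic energy. Only one starting conformer was followed. The guess for the barrier, 14.0 kcal/mol, lay 3.3 kcal/mol too high. The same saddle carries a barrier of 10.0 kcal/mol in Grimme's free energy at 298 K. How do the two ends compare? The two minima lie 0.7 kcal/mol apart in electronic energy, too little to call one the lower. For end minus start the guess was -13.0 kcal/mol, 12.3 kcal/mol too low. The free energy of the step comes to -1.1 kcal/mol. The potential learned from ωB97M-V/def2-TZVPD.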